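`N/[CH:3]=[C:7](\O)[CH2:8][CH:2]=[CH2:4]`

Six atoms carry every change in this step: H3, C3, C7, C8, C2 and C4, and at the saddle point they form a ring of six. The starting molecule is `N/[CH:3]=[C:7](\O)[CH2:8][CH:2]=[CH2:4]`. In it C3 bears H3 and the amino group, C7 bears the hydroxyl group and the methylene C8, and C8 leads on to the vinyl end made of C2 and C4.

Which bonds must change to reach `[CH3:4][CH:2]=[CH2:8]` and `N[C:3]#[C:7]O`? C4-H3 forms, H3-C3 breaks and C8-C7 breaks. C2-C8 rises to a double bond, while C4-C2 drops to a single bond. Between C3 and C7 the drawn double bond becomes a triple bond. One molecule thus leaves as two, propene and an alkyne that keeps both heteroatom groups.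

How high is the climb to that ring? A convention has to stand before any energy: barriers are counted from the minimum at the reactant end of the path; unless something else is named they are given in electronic energy, in the gas phase, at B3LYP-D3(BJ)/def2-SVP. For the geometry's own level the calculation gives a barrier of 79.9 kcal/mol in electronic energy above the minimum at the reactant end of the path at B3LYP-D3(BJ)/def2-SVP in the gas phase. Across the whole step it gives a reaction energy of 43.2 kcal/mol in electronic energy between the minima at the two ends of the path at B3LYP-D3(BJ)/def2-SVP in the gas phase.

What does the next level make of the same stationary points, taken as single points? The calculation gives a barrier of 85.0 kcal/mol in electronic energy above the minimum at the reactant end of the path at M06-2X/def2-TZVP//B3LYP-D3(BJ)/def2-SVP in the gas phase. Set against the starting value, in electronic energy in the gas phase, the change from B3LYP-D3(BJ)/def2-SVP to M06-2X/def2-TZVP//B3LYP-D3(BJ)/def2-SVP raises the barrier, counted from the minimum at the reactant end of the path, by 5.1 kcal/mol. For the two ends of the path it finds a reaction energy of 42.8 kcal/mol in electronic energy between the minima at the two ends of the path at M06-2X/def2-TZVP//B3LYP-D3(BJ)/def2-SVP in the gas phase.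

And the third level? Here the calculation gives a barrier of 87.0 kcal/mol in electronic energy above the minimum at the reactant end of the path at ωB97M-V/def2-TZVP//B3LYP-D3(BJ)/def2-SVP in the gas phase. The energy of the step comes out as a reaction energy of 45.3 kcal/mol in electronic energy between the minima at the two ends of the path at ωB97M-V/def2-TZVP//B3LYP-D3(BJ)/def2-SVP in the gas phase. How does this barrier stand against the one at the geometry's own level? By the calculation, in electronic energy in the gas phase, the change from B3LYP-D3(BJ)/def2-SVP to ωB97M-V/def2-TZVP//B3LYP-D3(BJ)/def2-SVP raises the barrier, counted from the minimum at the reactant end of the path, by 7.1 kcal/mol.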